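This case concerns two reactions, `C[C:3]#[N+:9][CH2-:8].CC[C:6]#[C:4]C>>CC[C:6]1=[C:4](C)[CH2:8][N:9]=[C:3]1C` and `C[C:3]#[N+:9][CH2-:8].C[C:4]#[C:6]C(F)(F)F>>C[C:3]1=[N:9][CH2:8][C:4](C)=[C:6]1C(F)(F)F`. The two reactions shown share their class: either one, taken from left to right as drawn, is a 1,3-dipolar cycloaddition of a nitrile ylide to an alkyne.

The single change between the two structures is the group on C6: an ethyl group in the ethyl member, a trifluoromethyl group in the trifluoromethyl member. The left-hand side of each holds two molecules: the nitrile ylide, with C3 triply bonded to N9 and the methylene end C8 bonded to N9, and an alkyne, with C6 triply bonded to C4. The right-hand side of each is one molecule, a five-membered ring with one nitrogen atom. In both members, C3-C6 forms and C8-C4 forms. No drawn bond breaks. C6-C4, triple on the left, is a double bond on the right, and the carbon-nitrogen bond at C3, also triple on the left, is double on the right. The formal charges on N9 and C8 are gone from the right-hand side. The changed group is attached directly to C6, an atom whose bonds change: on the left to one end of the alkyne, on the right to a ring carbon joined to C3 and C4.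

Either member's reaction energy is a difference between the separate, relaxed molecules of the two sides: right-hand side less left-hand side; the reaction energies compared come from the single level B3LYP-D3(BJ)/def2-SVP, for the gas phase; which member has the lower, that is the more negative, reaction energy is said only for differences above 1.0 kcal/mol; the four numbers rest on the structures optimised at B3LYP-D3(BJ)/def2-SVP, on which the harmonic frequencies are computed at the same level; in the free energies the temperature is 298.15 K and each molecule is an ideal gas at 1 atm; both reactions join two molecules into one; the entropy lost with the free motion of two molecules enters only the free energy, with a plus sign. In electronic energy the reaction energy of the ethyl member is -90.8 kcal/mol and that of the trifluoromethyl member -97.1 kcal/mol; the two differ by 6.3 kcal/mol, with the trifluoromethyl member the lower. The ethyl member has a reaction energy of -70.6 kcal/mol in free energy, the trifluoromethyl member one of -78.6 kcal/mol, so that the trifluoromethyl member lies 8.0 kcal/mol lower. Subtracting the ethyl member's reaction energy from the trifluoromethyl member's gives the energy of a formal exchange: the trifluoromethyl member's reaction forwards, the ethyl member's backwards. From electronic energy to free energy, +20.2 kcal/mol is the shift of the ethyl member's reaction energy and +18.5 kcal/mol that of the trifluoromethyl member's; the difference reads -6.3 kcal/mol in electronic energy and -8.0 kcal/mol in free energy and so changes by 1.7 kcal/mol. From 305 reactions of this class 330 pairs were formed and counted: the median shift of a reaction energy is 19.2 kcal/mol in size, the median change of a difference 0.4 kcal/mol; eight in ten differences change by 0.8 kcal/mol or less; a lower member is named in electronic energy in 193 pairs; in free energy that member stays lower in 169, gives way in none, and the call is too close in 24; this pair is one of the pairs counted for the class. For a pair of the class that was not counted, estimate the difference in free energy by the one in electronic energy; eight times out of ten the two lie within 0.8 kcal/mol; the ranking is kept in 169 of 193 ranked pairs; for a single reaction energy the median shift is 19.2 kcal/mol: at least twice a difference's 0.4 kcal/mol; what is measured is the change of the kind of energy, not the error of the harmonic treatment. The rule, applied to this pair, misses by 1.7 kcal/mol, outside the 0.8 kcal/mol allowed; in electronic energy as in free energy, the lower reaction energy belongs to the trifluoromethyl member.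

How often such an estimate holds was counted on some computed cases of the class; for further cases it may hold less often.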